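Of the new bonds in this step, which is the shorter at the saddle point? The step as drawn: `c1c(C(C)C)cc(c(c1)C(=O)/[CH:8]=[CH:2]/C(=O)Nc1ccccc1)C(C)C.[cH:3]1[cH:5][cH:7]o[cH:4]1>>C(c1c(cc(cc1)C(C)C)C(C)C)(=O)[C@@H:8]1[C@H:2]([C@H:4]2O[C@@H:7]1[CH:5]=[CH:3]2)C(=O)Nc1ccccc1`. In kind, the step is a Diels-Alder reaction.

Begin with what the structures themselves give. In the substrate, C8 and C2 are joined by a double bond. C8 carries a ketone carbonyl whose aryl ring bears two isopropyl groups, one ortho and one para to the ketone. C2 carries an amide carbonyl, and the amide nitrogen bears a phenyl ring. The two alkene carbons therefore differ in what sits on them. In the furan, C7 and C4 are the carbons bonded to oxygen, and C5 and C3 are the two ring carbons bonded to each other.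

What has to change? A new bond forms between C8 and C7, and a new bond forms between C2 and C4. C8-C2 becomes a single bond. In the furan ring as drawn, C7-C5 and C3-C4 drop to single bonds, and C5-C3 becomes double. The oxygen stays bonded to C7 and C4 and bridges them in the product.

Does the different substitution at C8 and C2 show up in the new bonds? The drawing supplies no distance, so a length for each new bond has to be known, taken at the transition state. C8-C7 at the saddle, 2.20 Å, is longer than C2-C4, 2.04 Å.

A length leaves open how much bonding is present. Here bond orders (Wiberg) and charges come from GFN2-xTB. The new bonds appear as C8-C7 with a bond order of 0.31 in the transition structure and C2-C4 with a bond order of 0.41. What of the old bonds at the same saddle point? Between the alkene carbons of the substrate the calculation returns C8-C2 with a bond order of 1.39. The furan ring shows C7-C5 with a bond order of 1.34, C5-C3 with a bond order of 1.54 and C3-C4 with a bond order of 1.29.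

Which partner gives electrons? The furan has given up electron density at the transition state, and the substrate has taken up electron density at the saddle point.

A sceptic wants one thing more, the price of reaching this structure. What is the barrier?

Behind both geometries and energies stands a neural network potential, OrbMol v2. The potential aims to copy ωB97M-V with def2-TZVPD. Energies and geometries both include a correction from a small network trained on similar steps at the potential's target DFT level. The measure is gas-phase electronic energy, from the isolated molecules. This step has a barrier that comes to 13.3 kcal/mol. The barrier belongs to one starting conformer.

And where does the step finish in energy? The calculation assigns it a -18.1 kcal/mol reaction energy between the separate, relaxed molecules of both sides.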